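Bonds to make in `c1ccc([N-:1][N+:7]#[CH:9])cc1.C1CC1[CH:4]=[CH2:6]>>c1ccc([N:1]2[N:7]=[CH:9][C@H:4](C3CC3)[CH2:6]2)cc1`: C9-C4 and N1-C6. Nothing drawn on the left comes apart completely. C4-C6 drops to a single bond, and C9-N7, drawn triple on the left, is drawn double on the right. Reading the left side: N1 carries the phenyl ring and the formal minus charge, N7 carries the formal plus charge, and C9 is the terminal carbon with one hydrogen, joined to N7. In the alkene, C4 carries the cyclopropyl group and C6 is the methylene end. So C9 ends up on the substituted alkene carbon and N1 on the methylene end. On the right, N1, N7, C9, C4 and C6 make a five-membered ring, with the phenyl ring on N1 and the cyclopropyl group on C4.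

The step drawn here, read from left to right, is a 1,3-dipolar cycloaddition of a nitrile imine to an alkene.

At the saddle point the reacting atoms form a ring of five atoms. The saddle point and the minima on both sides were optimised at B3LYP-D3(BJ)/def2-SVP in the gas phase, and every other level here is a single point on those structures. Open questions for later me: how high is the barrier at the level of the geometry? What does going to each other level do to that number? And how far does the reaction energy differ from level to level?

Convention for these notes: energies are given in electronic energy at B3LYP-D3(BJ)/def2-SVP in the gas phase and a barrier is counted from the separated molecules, unless something else is named.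

Shifts come before absolute values. I take the pair with one functional, one basis set after the other, and then the third level. To begin, with B3LYP-D3(BJ)/def2-SVP as the reference, M06-2X/6-31G(d)//B3LYP-D3(BJ)/def2-SVP gives a barrier, counted from the separated molecules, that is 1.8 kcal/mol higher, in electronic energy in the gas phase. Second in the pair: with B3LYP-D3(BJ)/def2-SVP as the reference, M06-2X/def2-TZVP//B3LYP-D3(BJ)/def2-SVP gives a barrier, counted from the separated molecules, that is 5.1 kcal/mol higher, in electronic energy in the gas phase. Last of the three: with B3LYP-D3(BJ)/def2-SVP as the reference, ωB97X-D/def2-SVP//B3LYP-D3(BJ)/def2-SVP gives a barrier, counted from the separated molecules, that is 2.5 kcal/mol higher, in electronic energy in the gas phase.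

Now the barriers themselves, in the same order, starting from the reference. The level of the geometry has a barrier of 5.0 kcal/mol in electronic energy above the separated molecules at B3LYP-D3(BJ)/def2-SVP in the gas phase. The first of the pair has a barrier of 6.8 kcal/mol in electronic energy above the separated molecules at M06-2X/6-31G(d)//B3LYP-D3(BJ)/def2-SVP in the gas phase. Its partner has a barrier of 10.1 kcal/mol in electronic energy above the separated molecules at M06-2X/def2-TZVP//B3LYP-D3(BJ)/def2-SVP in the gas phase. The third level has a barrier of 7.5 kcal/mol in electronic energy above the separated molecules at ωB97X-D/def2-SVP//B3LYP-D3(BJ)/def2-SVP in the gas phase.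

What about the two ends of the path, from the separated molecules to the ring product? The reference level has a reaction energy that comes to -62.8 kcal/mol in electronic energy between the separate, relaxed molecules of the two sides at B3LYP-D3(BJ)/def2-SVP in the gas phase. Next in the order stands a reaction energy that comes to -70.7 kcal/mol in electronic energy between the separate, relaxed molecules of the two sides at M06-2X/6-31G(d)//B3LYP-D3(BJ)/def2-SVP in the gas phase. The partner in the pair has a reaction energy that comes to -63.9 kcal/mol in electronic energy between the separate, relaxed molecules of the two sides at M06-2X/def2-TZVP//B3LYP-D3(BJ)/def2-SVP in the gas phase. The third level closes the list with a reaction energy that comes to -72.7 kcal/mol in electronic energy between the separate, relaxed molecules of the two sides at ωB97X-D/def2-SVP//B3LYP-D3(BJ)/def2-SVP in the gas phase.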